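`O=S(=O)(c1ccccc1)[CH:2]=[N+:5]=[N-:8].FC(F)[C:3]#[CH:1]`

The ring in which the bonds change at the saddle point has five atoms, C2, N5, N8, C1 and C3, and the reaction is this: `O=S(=O)(c1ccccc1)[CH:2]=[N+:5]=[N-:8].FC(F)[C:3]#[CH:1]>>O=S(=O)(c1ccccc1)[C@@H:2]1[N:5]=[N:8][CH:1]=[C:3]1C(F)F`. As drawn, from left to right, this step is a 1,3-dipolar cycloaddition of a diazo compound to an alkyne.

The diazo compound `[N-:8]=[N+:5]=[CH:2]S(=O)(=O)c1ccccc1` is built on one carbon, C2. C2 bears a hydrogen and a phenylsulfonyl group, a sulfur with two oxygens and a phenyl ring on it. C2 is drawn with a double bond to N5, and N5 with a double bond to the terminal nitrogen N8. N5 carries a formal positive charge and N8 a formal negative charge.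

The alkyne `[CH:1]#[C:3]C(F)F` has its triple bond between C1 and C3. It is a terminal alkyne: C1 bears a hydrogen, and C3 bears a difluoromethyl group, a carbon with two fluorines and one hydrogen.

Two bonds form. The new bond C2-C3 joins the diazo carbon to the alkyne carbon with the difluoromethyl group. The new bond N8-C1 joins the terminal nitrogen to the alkyne carbon with the hydrogen. Within the diazo unit, C2-N5 drops to a single bond. Within the alkyne, C3-C1 drops to a double bond. The bond between the two nitrogens is drawn as a double bond on both sides of the arrow.

The product `O=S(=O)(c1ccccc1)[C@@H:2]1[N:5]=[N:8][CH:1]=[C:3]1C(F)F` is a neutral ring of five atoms, and both formal charges are gone. C2 is now a ring carbon with four single bonds, bearing its hydrogen, the phenylsulfonyl group, N5 and C3, and it is drawn as a stereocentre. C1 bears its hydrogen and N8, and C3 bears the difluoromethyl group and C2. The sulfonyl and difluoromethyl groups stand on neighbouring ring atoms.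

Counted from the separated molecules; in this class two molecules meet at the saddle point; all at B3LYP-D3(BJ)/def2-SVP, geometries and harmonic frequencies too, as ideal gases at 298.15 K and 1 atm each. From electronic to Gibbs free energy a barrier adds three changes: zero-point energy, thermal enthalpy, and entropy times minus the temperature. A correction of +13.8 kcal/mol leads from 8.0 kcal/mol in electronic energy to 21.8 kcal/mol in free energy. The entropy term alone comes to +13.4 kcal/mol: at the saddle point two molecules move as one unit, and free motion has turned into vibration. Four in five of 227 counted reactions of the class show a correction from +11.6 kcal/mol to +14.4 kcal/mol, median +12.8 kcal/mol; here it lies inside that range. What to try on a further reaction of the class: add 12.8 kcal/mol, allow a margin of 1.6 kcal/mol; at least four cases in five stayed inside that. For this reaction the sum is 20.8 kcal/mol, the computed barrier 21.8 kcal/mol: a gap of 1.0 kcal/mol, inside the margin.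

How often such an estimate holds was counted on some computed cases of the class; for further cases it may hold less often.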